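Begin where the forecaster began. It saw the structures and the bonds that change, and it saw no computed number at all. Here is the drawing it had: `C1N(CS(C1)(=O)=O)C(=O)c1cc([c:7]([O-:2])c(C(F)(F)F)c1)C#N.[CH2:3](c1ccc(F)cc1)[Br:8]>>C(N1CS(=O)(CC1)=O)(c1cc(C(F)(F)F)[c:7]([O:2][CH2:3]c2ccc(cc2)F)c(C#N)c1)=O.[Br-:8]`.

The step is an SN2 attack on an alkyl halide by an aryloxide.

Read the drawing with me. The substrate is the anion: O2 carries the negative charge and sits on the ring carbon C7. Its amide nitrogen belongs to a five-membered ring that also holds a sulfur atom. The fluorobenzyl bromide has a methylene carbon, C3, bonded to Br8 and to a ring with fluorine at the para position. As drawn, O2-C3 forms and C3-Br8 breaks, and bromide leaves as the anion.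

What can you reason from this alone? The forecaster reasoned that the cyano and trifluoromethyl groups beside the oxygen would draw charge away from O2. It thought the amide carbonyl para to the oxygen would do the same. The forecaster judged that O2 would be a poor nucleophile for an aryloxide.

And the other partner? The forecaster thought the ring at C3 would help and that bromide would be a good leaving group.

How high should the barrier be, then? The forecaster reasoned that the weak nucleophile would raise it above that of an ordinary aryloxide.

What about the bonds at the transition state? The forecaster reasoned that a weak nucleophile and a step only mildly downhill would give a transition state with C3-Br8 stretched and O2-C3 long.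

Now turn to the calculation.

A neural network potential named OrbMol v2 gave energies and structures.

The zero is the complex of the two partners, with gas-phase free energy (low modes after Grimme, 298 K, 1 atm), where nothing else is named.

How high is the climb? The reaction faces a 26.4 kcal/mol barrier. The blind forecast of 17.0 kcal/mol for the barrier was 9.4 kcal/mol too low. The barrier rests on a single initial conformer.

Next, the bonds themselves. The charges and the Wiberg bond orders were taken from GFN2-xTB.

How far have the bonds changed? The optimised structure has an O2-C3 bond order of 0.43 at the saddle point and a C3-Br8 bond order of 0.33, with a C7-O2 bond order of 1.32 beside them.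

And the two partners? The substrate has given up charge at the transition state, and the fluorobenzyl bromide has taken up charge at the transition state.

Now you can put lengths on the picture. What of the new bond? The geometries give O2-C3 measuring 1.49 Å at the path's end and O2-C3 measuring 1.87 Å at the saddle point. The forecast of 2.02 Å for O2-C3 lay 0.15 Å too long.

And the bond to bromine? For this one the computation finds C3-Br8 measuring 1.97 Å at the reactant end of the path and C3-Br8 measuring 2.72 Å in the transition structure. The forecast of 2.42 Å for C3-Br8 lay 0.30 Å too short. The potential was fitted to ωB97M-V in def2-TZVPD.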